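In `Br[c:2]1o[cH:4][cH:7][cH:5]1.N/C(=[O+]\[B-](F)(F)F)[CH:1]=[CH2:6]>>N/C(=[O+]\[B-](F)(F)F)[C@@H:1]1[C@@:2]2(Br)O[C@H:4]([CH:7]=[CH:5]2)[CH2:6]1`, bromine sits on C2 of the furan ring, next to the ring oxygen, and C4, on the other side of that oxygen, carries a hydrogen. C5 and C7 lie between these two ends, each with its own hydrogen, so the four ring carbons run C2, C5, C7, C4. On the other partner, C1 carries the amide carbon and C6 is the methylene end of the vinyl group. The amide oxygen is bound to boron, which bears three fluorines; as drawn, that oxygen carries a formal positive charge and the boron a formal negative one. The amide nitrogen and the boron take no part in the bonds that change.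

The furan enters as the diene and the vinyl group as the dienophile. Two bonds form, C2-C1 and C4-C6: the carbon with the bromine joins the carbon with the amide group, and the carbon with the ring hydrogen next to oxygen joins the methylene end. In the same step C5-C7 rises to a double bond, while C2-C5, C7-C4 and C1-C6 each drop to a single bond. In the product `N/C(=[O+]\[B-](F)(F)F)[C@H:1]1[CH2:6][C@H:4]2[CH:7]=[CH:5][C@:2]1(Br)O2` the former ring oxygen bridges C2 and C4. C2 holds the bromine, the bridging oxygen, C1 and C5, and bears no hydrogen; C4 holds the bridging oxygen, C7, C6 and one hydrogen. The drawn structures settle which bonds change; the height of the barrier is a matter for the calculation. The saddle point between these structures is endo, with the amide carbonyl group s-cis to the C1-C6 double bond and with boron anti, and at it C1, C2, C5, C7, C4 and C6 form a ring of six atoms.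

Each number in a solvent rests on single points at the gas-phase geometries, in electronic energy at B3LYP-D3(BJ)/def2-SVP, and is set against the gas phase; the barrier is counted from the complex of the two partners; up to 0.5 kcal/mol counts as about the same. For this cycloaddition the calculation finds a barrier of 16.2 kcal/mol in the gas phase. With the conductor-like model, acetonitrile lowers the barrier by 0.8 kcal/mol; toluene lowers it by 0.5 kcal/mol: the second counts as about the same as in the gas phase. With SMD, acetonitrile lowers the barrier by 1.7 kcal/mol; toluene lowers it by 1.3 kcal/mol. The two continuum models part most for acetonitrile: SMD gives a barrier 0.9 kcal/mol lower than the conductor-like model. By charge is meant the IAO charge. The labelled atoms are, as drawn, the furan carbons C2, C5, C7 and C4 and the vinyl carbons C1 and C6; at them C2-C1 and C4-C6 form, C5-C7 rises to a double bond, and C2-C5, C7-C4 and C1-C6 drop to single bonds. The labelled atoms bear 0.13 e more charge, whatever its sign, at the transition state than at the reactant end of the path. In every 100 steps computed alike whose labelled atoms bear over 0.10 e more charge, signs aside, at the transition state, acetonitrile in the conductor-like model lowers the barrier in 73, raises it in 7 and leaves it about the same in 20: this step belongs to the 73 with the lower barrier; in SMD acetonitrile lowers this step's barrier.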